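The forecaster pictured partner chemistry without ring closure: it reasoned that the carbanion end of the dipole would pull a hydrogen off the imine carbon, while the terminal nitrogen would bond to that same carbon. Before going on, names for my own use: partner A is `[H]/[N:2]=[NH+:4]\[CH-:9]C`, which bears N2, N4 and C9, and partner B is `[H]/N=[CH:5]/C`, which bears H5 and C5. The whole step, with labels, is `[H]/[N:2]=[NH+:4]\[CH-:9]C.[H]/N=[CH:5]/C>>[H]/N=[C:5](/C)[NH:2][NH:4][CH2:9]C`.

Reading the drawn structures: C9-H5 forms, N2-C5 forms, and C5-H5 breaks. The product `[H]/N=[C:5](/C)[NH:2][NH:4][CH2:9]C` is neutral, while the dipole is drawn with a formal positive charge on N4 and a formal negative charge on C9. The reacting atoms N2, N4, C9, H5 and C5 make a ring of five atoms at the transition state.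

Now the forecaster's route to the barrier. It reasoned that a ring this small would keep the moving hydrogen from the linear arrangement that such a transfer should prefer. The forecaster thought that the hydrogen on the imine carbon would be given up reluctantly. Both points, in the forecaster's view, should push the barrier up. Against that, the forecaster argued that a charge-separated starting dipole going to a neutral product would release energy, and it reasoned that this should pull the barrier back. The forecaster judged that the two methyl groups would cancel each other in their effect.

On geometry, the forecaster expected the new bond from C9 to the hydrogen to be still stretched at the saddle point. It expected the new bond from N2 to the imine carbon to be still long there as well. The forecaster concluded that the transition state would be central.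

Now to the calculation, geometry first. The optimised saddle point has C9-H5 at 1.55 Å at the transition state, against C9-H5 at 1.11 Å at the product end of the path. The blind forecast of 1.42 Å for C9-H5 at the transition state came out 0.13 Å too short, which counts as a hit. For the nitrogen end, the same structure has N2-C5 at 1.99 Å, and the finished bond stands as N2-C5 at 1.39 Å at the product end of the path. On this second distance, the blind forecast of 1.92 Å for N2-C5 at the transition state came out 0.07 Å too short, which counts as a hit. The bond being given up goes from C5-H5 at 1.11 Å at the reactant end of the path to C5-H5 at 1.29 Å at the transition state.

Note on conventions before any energy: energies are given in electronic energy at ωB97M-V/def2-TZVP//B3LYP-D3(BJ)/def2-SVP in the gas phase, unless something else is named, and a barrier is counted from the separated molecules. At the geometry level the calculation finds a barrier of 26.9 kcal/mol in electronic energy above the separated molecules at B3LYP-D3(BJ)/def2-SVP in the gas phase. Splitting that number into its parts, the 30.7 kcal/mol of electronic energy to distort partner A, the 21.1 kcal/mol of electronic energy to distort partner B and the electronic interaction energy of -24.9 kcal/mol between them add up to the barrier of 26.9 kcal/mol in electronic energy above the separated molecules at B3LYP-D3(BJ)/def2-SVP in the gas phase. Between the two distortion terms, the electronic distortion energy of partner B at B3LYP-D3(BJ)/def2-SVP in the gas phase, 21.1 kcal/mol, is smaller than that of partner A, 30.7 kcal/mol. With the single-point energy the climb comes out as a barrier of 32.3 kcal/mol in electronic energy above the separated molecules at ωB97M-V/def2-TZVP//B3LYP-D3(BJ)/def2-SVP in the gas phase. As to the height, the blind forecast of 28.0 kcal/mol for the barrier in electronic energy above the separated molecules at ωB97M-V/def2-TZVP//B3LYP-D3(BJ)/def2-SVP in the gas phase came out 4.3 kcal/mol too low.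

What remains is how far the bonds have come at the saddle point. A convention again: the charges are IAO charges and the bond orders are of Wiberg's kind, in the IAO basis, at B3LYP-D3(BJ)/def2-SVP. Bond by bond, C9-H5 has made 36% of its change in bond order at the transition state, and N2-C5 has made 39% of its change in bond order. For the breaking bond, C5-H5 has made 36% of its change in bond order. The computed path also carries a synchronicity of 0.97 at the transition state, and along the path the bonds change in one stage. The two bonds inside the dipole show a bond order of 1.26 for C9-N4 at the transition state and a bond order of 1.20 for N2-N4. Charge moves between the fragments too: partner A has given up 0.06 e of charge at the transition state. Over the set, on average the three forming and breaking bonds stand at 37% of their change in bond order at the transition state. Concerning the place of the saddle point on the path, the blind forecast that the transition state would be central does not hold: the transition state is early.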